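Picture yourself in the forecaster's seat. What could it see? The reactant `C=[C:1](O)[C:6](=[O:7])/[C:5](O)=[C:3](\C)N`, the product `C=[C:1](O)[C@@:3](C)(N)[C:5](O)=[C:6]=[O:7]`, the bonds that change, and the method that was going to be used. What could it not see? Any energy, any length, any bond order. Keep that line in mind as we go.

Read the drawing for yourself. C1 is the vinyl carbon that bears a hydroxyl group, and in the reactant it is bonded to the carbonyl carbon C6. C6 is bonded to C5, and C5 to C3, the carbon that carries the methyl and the amino group. In the product the C6-C1 bond breaks and the new bond C1-C3 forms. C6-C5 rises to a double bond, and C5-C3 drops to a single bond. So C1 moves from one end of a three-carbon chain to the other, and at the transition state C1, C6, C5 and C3 form a ring of four atoms, with O7 outside it.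

How did the forecaster get from there to its guesses? The forecaster reasoned that a shift through four centres is costly, because the migrating carbon would have to keep partial bonds to both ends at once with poor overlap. It thought that the amino group and the two hydroxyl groups would help somewhat, and it expected that help to fall short of making the step easy. The forecaster judged that the product should lie above the reactant in energy. From that climb it inferred that the transition state would be late. The new bond was expected to be rather far formed by then, and the old bond was expected to be stretched well past an ordinary single bond.

Now to the optimised structures, geometry first. How close has C1 come to C3? The saddle point shows a C1-C3 distance of 2.02 Å at the transition state, on the way to a C1-C3 distance of 1.53 Å at the product end of the path. On this distance, the blind forecast of 2.15 Å for C1-C3 at the transition state came out 0.13 Å too long, which counts as a hit. And the bond that C1 is leaving? It starts with a C6-C1 distance of 1.50 Å at the reactant end of the path, and the saddle point has a C6-C1 distance of 1.89 Å at the transition state. The forecast of 2.10 Å for C6-C1 came out 0.21 Å too long.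

Lengths are one measure; bond orders are another. A word on definitions: charges are IAO charges and bond orders are Wiberg bond orders in the IAO basis, at B3LYP-D3(BJ)/def2-SVP. In these terms C1-C3 has covered 45% of the way to its product bond order at the transition state, and C6-C1 has covered 53% of the way to its product bond order. You can also ask for one figure over both bonds: on average the two forming and breaking bonds stand at 49% of their change in bond order. As to where the saddle point sits along the path, the blind forecast that the transition state would be late does not hold: the transition state is central.

That leaves the height of the climb. Before any energy you need the convention: unless something else is named, an energy here is an electronic energy at ωB97M-V/def2-TZVP on geometries from B3LYP-D3(BJ)/def2-SVP in the gas phase, and a barrier is counted from the minimum at the reactant end of the path. For the product side the calculation gives a 24.4 kcal/mol reaction energy in electronic energy between the minima at the two ends of the path at ωB97M-V/def2-TZVP//B3LYP-D3(BJ)/def2-SVP in the gas phase. What does it cost to reach the ring of four atoms? The answer is a barrier in electronic energy above the minimum at the reactant end of the path at ωB97M-V/def2-TZVP//B3LYP-D3(BJ)/def2-SVP in the gas phase that comes to 71.4 kcal/mol. Here the blind forecast of 42.0 kcal/mol for the barrier in electronic energy above the minimum at the reactant end of the path at ωB97M-V/def2-TZVP//B3LYP-D3(BJ)/def2-SVP in the gas phase came out 29.4 kcal/mol too low.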